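In `FC(F)(F)c1ccc([N:8]=[N+:3]=[N-:7])cc1.c1coc([C:5]#[CH:6])n1>>FC(F)(F)c1ccc(-[n:8]2[n:3][n:7][c:5](-c3ncco3)[cH:6]2)cc1` two bonds have to be made, N8-C6 and N7-C5. The drawing shows no bond that has to be broken outright. N8 is the azide nitrogen that carries the benzene ring with the trifluoromethyl group, N7 is the terminal nitrogen of the azide, and N3 stands between them. C6 is the alkyne carbon that bears hydrogen, and C5 is the alkyne carbon bonded to the oxazole ring. The new bonds close a five-membered ring of N8, N3, N7, C5 and C6 in the product, and the azide chain and the triple bond of the alkyne both end up as part of that ring. As drawn, from left to right, this step is a 1,3-dipolar cycloaddition of an azide to an alkyne.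

The saddle point and the minima on both sides were optimised at B3LYP-D3(BJ)/def2-SVP, and at the saddle point the reacting atoms form a ring of five atoms. Every other level here is a single point on those structures. How high is the barrier at each level, what reaction energy does each level give, and how far does each barrier lie from the value at the geometry's own level?

The setting, unless another is named: electronic energy, B3LYP-D3(BJ)/def2-SVP, the gas phase, with a barrier measured from the separated molecules. The calculation gives a barrier of 14.4 kcal/mol at B3LYP-D3(BJ)/def2-SVP in the gas phase, in electronic energy, above the separated molecules. A single point with another basis set on the same functional yields a barrier of 13.0 kcal/mol at B3LYP-D3(BJ)/6-31G(d)//B3LYP-D3(BJ)/def2-SVP in the gas phase, in electronic energy, above the separated molecules. The next level, with another functional on the basis set of the geometry, yields a barrier of 14.1 kcal/mol at PBE0-D3(BJ)/def2-SVP//B3LYP-D3(BJ)/def2-SVP in the gas phase, in electronic energy, above the separated molecules. The remaining level differs in both functional and basis set and comes to a barrier of 22.2 kcal/mol at M06-2X/def2-TZVP//B3LYP-D3(BJ)/def2-SVP in the gas phase, in electronic energy, above the separated molecules.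

Now the reaction energies, in the same order of levels. The geometry's own level assigns the step a reaction energy of -73.4 kcal/mol at B3LYP-D3(BJ)/def2-SVP in the gas phase, in electronic energy, between the separate, relaxed molecules of the two sides. The single point with the other basis set has a reaction energy of -75.1 kcal/mol at B3LYP-D3(BJ)/6-31G(d)//B3LYP-D3(BJ)/def2-SVP in the gas phase, in electronic energy, between the separate, relaxed molecules of the two sides. With the other functional on the basis set of the geometry, the step shows a reaction energy of -82.8 kcal/mol at PBE0-D3(BJ)/def2-SVP//B3LYP-D3(BJ)/def2-SVP in the gas phase, in electronic energy, between the separate, relaxed molecules of the two sides. The remaining level assigns it a reaction energy of -71.1 kcal/mol at M06-2X/def2-TZVP//B3LYP-D3(BJ)/def2-SVP in the gas phase, in electronic energy, between the separate, relaxed molecules of the two sides.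

Each barrier can now be set against the value at the geometry's own level. For the change of basis set, in electronic energy in the gas phase, the change from B3LYP-D3(BJ)/def2-SVP to B3LYP-D3(BJ)/6-31G(d)//B3LYP-D3(BJ)/def2-SVP lowers the barrier, counted from the separated molecules, by 1.4 kcal/mol. For the next level, in electronic energy in the gas phase, the change from B3LYP-D3(BJ)/def2-SVP to PBE0-D3(BJ)/def2-SVP//B3LYP-D3(BJ)/def2-SVP moves the barrier, counted from the separated molecules, by 0.3 kcal/mol: the two values count as about the same. Finally, for the level that differs in both functional and basis set, in electronic energy in the gas phase, the change from B3LYP-D3(BJ)/def2-SVP to M06-2X/def2-TZVP//B3LYP-D3(BJ)/def2-SVP raises the barrier, counted from the separated molecules, by 7.8 kcal/mol.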